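The alkene `[CH2:3]=[C:6](Br)C(=O)OC` carries both of its substituents on one carbon. C6 bears a bromine atom and a methyl ester group, while C3 is an unsubstituted methylene end. The partner is the peracid `C[C:1](=[O:9])[O:10][OH:4]`. Its outer oxygen O4 is bonded to the proton H4 and to the inner oxygen O10, and O10 is joined to the carbonyl carbon C1, whose carbonyl oxygen is O9.

What has to happen can be read off the whole reaction, `COC(=O)[C:6](Br)=[CH2:3].C[C:1](=[O:9])[O:10][OH:4]>>COC(=O)[C@@:6]1(Br)[CH2:3][O:4]1.C[C:1]([OH:9])=[O:10]`. O4 ends up in a three-membered ring. C3-O4 forms and C6-O4 forms. O4-O10 breaks and O4-H4 breaks, and H4-O9 forms, which leaves `CC(=O)O` beside the epoxide `COC(=O)[C@@]1(Br)CO1`.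

How would this run, judged from the structures alone? The forecaster reasoned that bromine and ester both pull electron density out of the double bond, so that the alkene should be a poor partner for the oxygen that is handed over. It expected the barrier to lie above that of a simple alkyl-substituted alkene for this reason. The forecaster thought that the proton shift to O9 would run ahead of the oxygen-oxygen cleavage. The forecaster argued that a deactivated alkene should push the transition state onward along the path, and it guessed a central one. It also expected oxygen transfer and proton shift to pass through a single cyclic arrangement, so that the path should run in one stage.

Two conventions are needed for the walk along the path. For the energies, unless something else is named, an energy here is an electronic energy at B3LYP-D3(BJ)/def2-SVP in the gas phase, and a barrier is counted from the complex of the two partners. For the bonds, by bond order is meant the Wiberg bond order in the IAO basis.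

Where do the atoms stand on the way up to the top? The pair to watch is the contact of O4 with the methylene end against its contact with the substituted carbon, and next to it the oxygen-oxygen bond against the proton: at 26% of the stretch of the path in which the bonds change the electronic energy at B3LYP-D3(BJ)/def2-SVP in the gas phase is 24.8 kcal/mol above the complex of the two partners, with C3-O4 at 1.96 Å (bond order 0.28), C6-O4 at 2.40 Å (0.13), H4-O9 at 1.66 Å (0.13), O4-H4 at 1.01 Å (0.72), O4-O10 at 1.68 Å (0.71).

Where does the top lie? In the calculation, the transition state comes at 35% of the stretch of the path in which the bonds change. On its position, the blind forecast that the transition state would be central does not hold: judged by how far the bond changes have come, the transition state is early.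

How high is it? The path's own summit amounts to a 27.2 kcal/mol barrier in electronic energy above the complex of the two partners at B3LYP-D3(BJ)/def2-SVP in the gas phase. A single-point energy on the same geometry yields a 36.7 kcal/mol barrier in electronic energy above the complex of the two partners at ωB97M-V/def2-TZVP//B3LYP-D3(BJ)/def2-SVP in the gas phase. For the height, the blind forecast of 25.0 kcal/mol for the barrier in electronic energy above the complex of the two partners at B3LYP-D3(BJ)/def2-SVP in the gas phase lies 2.2 kcal/mol under the calculated value.

Which bonds go with which? At the oxygen that is transferred, along the path C3-O4 and O4-O10 change together. Within the new ring, along the path C6-O4 lags behind C3-O4. The proton's old bond is placed too: along the path O4-O10 changes before O4-H4. As to proton shift against cleavage, the blind forecast that H4-O9 would change before O4-O10 along the path does not hold: along the path H4-O9 lags behind O4-O10.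

Is there a break in the sequence of changes? The forecast that the path would run in one stage holds: along the path the bonds change in one stage.

What remains near the product end? The things to look at now are the second ring bond at C6 and the new home of H4: at 96% of the stretch of the path in which the bonds change the electronic energy at B3LYP-D3(BJ)/def2-SVP in the gas phase is 27.0 kcal/mol below the complex of the two partners, with C3-O4 at 1.40 Å (bond order 0.95), C6-O4 at 1.60 Å (0.83), H4-O9 at 0.99 Å (0.74), O4-H4 at 1.70 Å (0.11), O4-O10 at 2.45 Å (0.02).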